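Start with what sits on the reacting atoms. In `COC(=O)[C:4](C#N)=[N+:6]=[N-:3]` the carbon C4 bears a methyl ester group and a cyano group, and it is joined to N6, which is joined to the end nitrogen N3. In `CO[CH:2]=[CH2:8]` the carbon C2 bears a methoxy group, and C8 is a plain methylene end. In the product `COC(=O)[C@@:4]1(C#N)[N:6]=[N:3][CH2:8][C@H:2]1OC` C4-C2 is a new bond and N3-C8 is a new bond. C2-C8 and C4-N6 each drop to a single bond. That closes a ring of five atoms as drawn, with the ester and cyano groups on the carbon next to the one that carries the methoxy group.

How high would one set the climb from the drawings alone? The forecaster reasoned that the ester and cyano groups pull the empty orbital of the diazo compound down. It reasoned that the methoxy group pushes the filled orbital of the alkene up. With a narrow gap between these two orbitals a rather easy addition was expected. For the energy of the whole reaction, the forecaster argued that trading two pi bonds for two sigma bonds should release a good deal of energy. It thought that the product gives up the delocalisation of the diazo group into its two neighbours, so that the release would be tempered somewhat.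

Before any number, the convention: barriers are counted from the separated molecules; unless something else is named they are given in electronic energy, in the gas phase, at ωB97M-V/def2-TZVP//B3LYP-D3(BJ)/def2-SVP. The saddle point, with the ester carbonyl group s-cis to the reacting C4-N6 double bond, stands at a 21.8 kcal/mol barrier in electronic energy above the separated molecules at ωB97M-V/def2-TZVP//B3LYP-D3(BJ)/def2-SVP in the gas phase. On the height of the climb, the blind forecast of 12.0 kcal/mol for the barrier in electronic energy above the separated molecules at ωB97M-V/def2-TZVP//B3LYP-D3(BJ)/def2-SVP in the gas phase lies 9.8 kcal/mol under the calculated value. Across the whole step the calculation finds a reaction energy of -23.7 kcal/mol in electronic energy between the separate, relaxed molecules of the two sides at ωB97M-V/def2-TZVP//B3LYP-D3(BJ)/def2-SVP in the gas phase. The blind forecast of -33.0 kcal/mol for the reaction energy in electronic energy between the separate, relaxed molecules of the two sides at ωB97M-V/def2-TZVP//B3LYP-D3(BJ)/def2-SVP in the gas phase lies 9.3 kcal/mol under the calculated value.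

That same saddle point can be quoted in other kinds of energy. Zero-point energy is the vibrational energy that a molecule keeps even at absolute zero. Once it is included, the result is a 23.0 kcal/mol barrier in electronic energy with zero-point energy above the separated molecules at ωB97M-V/def2-TZVP//B3LYP-D3(BJ)/def2-SVP in the gas phase. The enthalpy version is a 22.4 kcal/mol barrier in enthalpy above the separated molecules at ωB97M-V/def2-TZVP//B3LYP-D3(BJ)/def2-SVP in the gas phase. The free energy comes next, and here going from electronic energy to free energy (harmonic, 1 atm) at B3LYP-D3(BJ)/def2-SVP in the gas phase raises the barrier, counted from the separated molecules, by 14.3 kcal/mol. In that kind of energy the climb is a 36.1 kcal/mol barrier in free energy (harmonic, 1 atm) above the separated molecules at ωB97M-V/def2-TZVP//B3LYP-D3(BJ)/def2-SVP in the gas phase. With the low modes treated after Grimme and the standard state changed, one arrives at a 34.8 kcal/mol barrier in free energy (low modes after Grimme, 1 M) above the separated molecules at ωB97M-V/def2-TZVP//B3LYP-D3(BJ)/def2-SVP in the gas phase.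

The other choice is where the count starts. The two molecules can form a complex on the way to the saddle point, and from there the calculation has a 28.4 kcal/mol barrier in electronic energy above the complex of the two partners at ωB97M-V/def2-TZVP//B3LYP-D3(BJ)/def2-SVP in the gas phase.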